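`CC(=O)[C@H:1](C)[CH2:5][O:9][CH:6]=[O:2]>>CC(=O)[C:1](C)=[CH2:5].[O:9]=[CH:6][OH:2]`

`C[C@@H:1](c1ccc([N+](=O)[O-])cc1)[CH2:5][O:9][CH:6]=[O:2]>>C[C:1](c1ccc([N+](=O)[O-])cc1)=[CH2:5].[O:9]=[CH:6][OH:2]`

The two reactions drawn here belong to one class: read from left to right, each is an ester pyrolysis (syn elimination of an acid from a carboxylic or carbonic ester).

Single change: the group on C1 is acetyl in the acetyl member and 4-nitrophenyl in the 4-nitrophenyl member. Each reactant is a formate ester. C5 is a methylene carbon carrying the ester oxygen O9, O9 is bonded to the formyl carbon C6, and C6 carries the carbonyl oxygen O2. C1 is a stereocentre bonded to C5, H1, a methyl group and the varied group. In the acetyl member, the carbonyl carbon of the acetyl group is bonded straight to C1, making the molecule a ketone as well as an ester. In the 4-nitrophenyl member, C1 is bonded to a benzene ring with the nitro group para to C1.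

The bond changes are shared by both members. H1-O2 forms, while H1-C1 and C5-O9 break. C1-C5 rises to a double bond, O9-C6 rises to a double bond, and C6-O2 drops to a single bond. At the transition state the reacting atoms form a ring of six atoms: C1, C5, O9, C6, O2 and H1. The varied group sits directly on C1, itself a reacting atom.

Products: both members give formic acid, with the former H1 on O2, and an alkene with C5 as its methylene end. C1 of that alkene carries a methyl group and the varied group, acetyl or 4-nitrophenyl.

A barrier means, for both members, the height above the reactant at its lowest located minimum; a gap is called only where it is larger than 1.0 kcal/mol; the barriers are given in electronic energy, all of them at B3LYP-D3(BJ)/def2-SVP; the geometries come from the gas phase for both media.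

In the gas phase the barrier is 41.7 kcal/mol for the acetyl member and 45.9 kcal/mol for the 4-nitrophenyl member; the acetyl member's is the lower by 4.2 kcal/mol.

In a conductor-like polarizable continuum model of acetonitrile, the acetyl member has a barrier of 41.6 kcal/mol and the 4-nitrophenyl member one of 45.8 kcal/mol; between the two lies a gap of 4.2 kcal/mol, the acetyl member being the lower.

The barriers move by -0.1 kcal/mol for the acetyl member and by -0.1 kcal/mol for the 4-nitrophenyl member between the gas phase and the conductor-like model of acetonitrile: taken as the 4-nitrophenyl member's barrier less the acetyl member's, the gap is +4.2 kcal/mol before the change and after, the same to the tenth.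

For the 195 pairs counted in this class, which 216 reactions make up, the sizes of the moves have these medians: 0.6 kcal/mol for a barrier, 0.6 kcal/mol for a gap; for eight of ten gaps the move is 1.4 kcal/mol or less; 136 of the pairs have a gap that is called in the gas phase: in the conductor-like model of acetonitrile the order is kept in 129 of these, turned round in none and too close to call in 7; this pair is among those counted.

For a further pair of this class, the gap in the gas phase carries over to the conductor-like model of acetonitrile as it is, within 1.4 kcal/mol in eight cases of ten; a barrier by itself moves by 0.6 kcal/mol in the median, no further than a gap (0.6 kcal/mol); these numbers leave aside how near the continuum model comes to the truth.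

Here the gap moves by 0.0 kcal/mol, which is within the allowance of 1.4 kcal/mol; and the order stands: the lower barrier is the acetyl member's in the gas phase and in the conductor-like model of acetonitrile.

How often such an estimate holds was counted on some computed cases of the class; for further cases it may hold less often.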